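`O=[S@:9](c1cccnc1)[O:6][CH2:4][C:7]#[CH:1]`

C1-S9 has to form and C4-O6 has to break in `O=[S@:9](c1cccnc1)[O:6][CH2:4][C:7]#[CH:1]>>O=[S@@:9](c1cccnc1)([CH:1]=[C:7]=[CH2:4])=[O:6]`. The step drawn here, read from left to right, is a [2,3] rearrangement of a propargyl sulfinate to an allenyl sulfone.

Read the left side atom by atom. S9 carries the pyridine ring, one oxygen drawn double, and O6, and O6 is joined by a single bond to the methylene carbon C4. C4 is joined to C7, and C7 is joined by a triple bond to the end carbon C1, which bears one hydrogen. On the right side S9 holds the pyridine ring, two oxygens and C1, and the three carbons form a chain with two double bonds in a row. O6 has lost its tie to carbon and stays on sulfur. So O6-S9 rises to a double bond, C7-C4 rises to a double bond, and C1-C7, triple on the left, is double on the right.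

At the saddle point the reacting atoms S9, O6, C4, C7 and C1 form a ring of five atoms. That saddle point and the minima on both sides were optimised at B3LYP-D3(BJ)/def2-SVP, and every other level here is a single point on those same geometries. So what does the climb to this saddle point come to at each level, and how far apart do the levels put it? And what lies between the two ends of the step?

The setting, unless another is named: electronic energy, B3LYP-D3(BJ)/def2-SVP, the gas phase; a barrier is measured from the reactant at its lowest located minimum.

In the calculation, to start with, set against B3LYP-D3(BJ)/def2-SVP, B3LYP/def2-SVP//B3LYP-D3(BJ)/def2-SVP raises the barrier, counted from the reactant at its lowest located minimum, by 2.5 kcal/mol, both in electronic energy in the gas phase. Next comes a change of basis set, and set against B3LYP-D3(BJ)/def2-SVP, B3LYP-D3(BJ)/6-31G(d)//B3LYP-D3(BJ)/def2-SVP lowers the barrier, counted from the reactant at its lowest located minimum, by 3.2 kcal/mol, both in electronic energy in the gas phase. Another functional on that basis set is next in line, and set against B3LYP-D3(BJ)/def2-SVP, M06-2X/6-31G(d)//B3LYP-D3(BJ)/def2-SVP raises the barrier, counted from the reactant at its lowest located minimum, by 1.3 kcal/mol, both in electronic energy in the gas phase. That functional on a second basis set comes next, and set against B3LYP-D3(BJ)/def2-SVP, M06-2X/def2-TZVP//B3LYP-D3(BJ)/def2-SVP lowers the barrier, counted from the reactant at its lowest located minimum, by 1.9 kcal/mol, both in electronic energy in the gas phase. A third functional closes the round, and set against B3LYP-D3(BJ)/def2-SVP, PBE0-D3(BJ)/def2-TZVP//B3LYP-D3(BJ)/def2-SVP lowers the barrier, counted from the reactant at its lowest located minimum, by 11.1 kcal/mol, both in electronic energy in the gas phase.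

For the barriers themselves, in the same order, with the saddle point and the minima on both sides kept as optimised at B3LYP-D3(BJ)/def2-SVP, the barrier in electronic energy above the reactant at its lowest located minimum in the gas phase comes to 32.9 kcal/mol at B3LYP-D3(BJ)/def2-SVP, 35.4 kcal/mol at B3LYP/def2-SVP, 29.7 kcal/mol at B3LYP-D3(BJ)/6-31G(d), 34.2 kcal/mol at M06-2X/6-31G(d), 31.0 kcal/mol at M06-2X/def2-TZVP and 21.8 kcal/mol at PBE0-D3(BJ)/def2-TZVP.

Now the two ends of the path, the sulfinate `C#CCO[S@](=O)c1cccnc1` and the sulfone `C=C=CS(=O)(=O)c1cccnc1`. What separates them in energy? The calculation gives a -1.6 kcal/mol reaction energy at B3LYP-D3(BJ)/def2-SVP in the gas phase, in electronic energy, between the reactant and the product, each at its lowest located minimum. Next stands a 0.3 kcal/mol reaction energy at B3LYP/def2-SVP//B3LYP-D3(BJ)/def2-SVP in the gas phase, in electronic energy, between the reactant and the product, each at its lowest located minimum. Then comes a -7.1 kcal/mol reaction energy at B3LYP-D3(BJ)/6-31G(d)//B3LYP-D3(BJ)/def2-SVP in the gas phase, in electronic energy, between the reactant and the product, each at its lowest located minimum. The list goes on with a -2.8 kcal/mol reaction energy at M06-2X/6-31G(d)//B3LYP-D3(BJ)/def2-SVP in the gas phase, in electronic energy, between the reactant and the product, each at its lowest located minimum. From there the step shows a -11.3 kcal/mol reaction energy at M06-2X/def2-TZVP//B3LYP-D3(BJ)/def2-SVP in the gas phase, in electronic energy, between the reactant and the product, each at its lowest located minimum. The round ends with a -19.2 kcal/mol reaction energy at PBE0-D3(BJ)/def2-TZVP//B3LYP-D3(BJ)/def2-SVP in the gas phase, in electronic energy, between the reactant and the product, each at its lowest located minimum.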